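`O=[C:8]=[CH:6]Cl.Fc1cc(F)cc([CH:3]=[O:9])c1>>O=[C:8]1[C@H:6](Cl)[C@@H:3](c2cc(F)cc(F)c2)[O:9]1`
`O=[C:8]=[CH:6]Cl.FC(F)(F)c1cccc([CH:3]=[O:9])c1>>O=[C:8]1[C@H:6](Cl)[C@@H:3](c2cccc(C(F)(F)F)c2)[O:9]1`

Each of the two reactions drawn here, read from left to right, is a [2+2] cycloaddition of a ketene with a carbonyl compound to a beta-lactone.

Same in both: the ketene partner, chloroketene. C8 is its central carbon, double-bonded to an oxygen and to C6, and C6 carries one chlorine and one hydrogen. The reacting end of the other partner is the same too: each is an aromatic aldehyde, with C3 as the formyl carbon, bearing one hydrogen and the aryl ring, and O9 as the formyl oxygen. Two bonds form, alike in both reactions: C6-C3 joins the chlorine-bearing carbon of the ketene to the aldehyde carbon, and C8-O9 joins the central carbon of the ketene to the aldehyde oxygen. Nothing breaks on the drawing. C6-C8 drops to a single bond, and C3-O9 drops to a single bond too.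

What changes is the aryl group on C3, so the changed group sits directly on an atom that gains a bond. In the 3,5-difluorophenyl member, that ring has a fluorine at each of its two meta positions. In the 3-(trifluoromethyl)phenyl member, it has a trifluoromethyl group at one meta position and a hydrogen at the other. These substituents stand further off, out on the ring.

Each product is a four-membered lactone ring of three carbons and one oxygen. Going round it: C8, C6, C3, O9. C8 keeps its carbonyl oxygen, C6 keeps its chlorine, C3 keeps its aryl ring, and C6 and C3 are drawn as defined stereocentres.

Two barriers that lie 1.0 kcal/mol or less apart count as too close to call; each structure is optimised at B3LYP-D3(BJ)/def2-SVP, and the harmonic frequencies are computed on it at the same level; all barriers here come from one level, B3LYP-D3(BJ)/def2-SVP, in the gas phase; the two barriers have one kind of zero: the separated molecules; for the free energies every molecule counts as an ideal gas at 1 atm and 298.15 K; at the saddle point the two molecules move as one: of two molecules' translation and rotation only one molecule's is left, and the free energy counts that loss where the electronic energy does not.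

The 3,5-difluorophenyl member's barrier stands at 10.0 kcal/mol and the 3-(trifluoromethyl)phenyl member's at 9.8 kcal/mol in electronic energy; with 0.2 kcal/mol between the two, the barriers are too close to call.

In free energy, the 3,5-difluorophenyl member has a barrier of 23.6 kcal/mol and the 3-(trifluoromethyl)phenyl member one of 22.5 kcal/mol; between the two lies a gap of 1.1 kcal/mol, the 3-(trifluoromethyl)phenyl member being the lower.

The 3,5-difluorophenyl member's barrier moves by +13.6 kcal/mol from electronic energy to free energy, the 3-(trifluoromethyl)phenyl member's by +12.7 kcal/mol; with its sign, as the 3-(trifluoromethyl)phenyl member's barrier less the 3,5-difluorophenyl member's, the gap reads -0.2 kcal/mol and then -1.1 kcal/mol: a move of 0.9 kcal/mol.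

Taking the counted pairs of the class together, 461 pairs of 357 reactions, by size, the median move is 14.1 kcal/mol for a barrier and 0.3 kcal/mol for a gap, and eight gaps of ten move by 0.8 kcal/mol or less; of the 338 pairs whose gap is called in electronic energy, the order is kept in free energy by 325, turned round by none and too close to call for 13; this pair is one of those counted.

As for a further pair of this class, the gap in electronic energy stands for the gap in free energy, give or take 0.8 kcal/mol in eight cases of ten; a single barrier is another matter: its median move, 14.1 kcal/mol, is at least twice the gap's, 0.3 kcal/mol; these numbers are on the change of the kind of energy alone, not on how true the harmonic treatment is.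

With 0.9 kcal/mol, the move of this pair's gap lies beyond the 0.8 kcal/mol that eight of ten keep; and an order that cannot be called in electronic energy is called in free energy: the lower barrier is the 3-(trifluoromethyl)phenyl member's.

How often such an estimate holds was counted on some computed cases of the class; for further cases it may hold less often.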